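Which bonds have to be made and broken in `CS(=O)(=O)[C:2]([CH:5]=[CH2:8])=[CH2:4].N#C[C:7]#[C:9]C#N>>CS(=O)(=O)[C:2]1=[CH:5][CH2:8][C:7](C#N)=[C:9](C#N)[CH2:4]1`? The step drawn here, read from left to right, is a Diels-Alder reaction with an alkyne as the dienophile. Two bonds have to be made: C8-C7 and C4-C9. And which bonds break? None outright, as drawn: the other four changes are changes of bond order.

Look at what you have on the left. The diene is a chain of four carbons, C4, C2, C5 and C8, with its double bonds at C2-C4 and C5-C8. Its two ends, C4 and C8, are methylene ends, each with two hydrogens. C5 carries one hydrogen, and C2 carries a methylsulfonyl group, bound to the chain through sulfur; that sulfur also bears two oxygens and a methyl group. The partner is dicyanoacetylene: C7 and C9 are joined by a triple bond, and each of them carries one cyano group.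

What happens to the bonds of the chain? C2-C4 drops to a single bond, C8-C5 drops to a single bond, and C5-C2 rises to a double bond. In the partner, C7-C9 drops from a triple to a double bond. Where do the reacting atoms stand at the saddle point? C8, C5, C2, C4, C9 and C7 form a ring of six atoms.

What is new in the product? A six-membered carbon ring, with the methylsulfonyl group on C2, a cyano group on each of C7 and C9, and its two double bonds at C5-C2 and C7-C9.

Barriers from the separated molecules, in electronic energy, in the gas phase, on geometries optimised at B3LYP-D3(BJ)/def2-SVP. Between B3LYP-D3(BJ)/def2-SVP and ωB97M-V/def2-TZVP this step's barrier moves by +4.0 kcal/mol: from 11.7 kcal/mol to 15.7 kcal/mol. For that change the class's median is +5.5 kcal/mol over 78 steps computed alike; eight of ten lie between +3.9 kcal/mol and +7.8 kcal/mol; this step lies inside that span. The barrier at B3LYP-D3(BJ)/def2-SVP with the class's median added came within 2.3 kcal/mol of the barrier at ωB97M-V/def2-TZVP in eight of ten or more of these steps: allow for as much on a next step of the class. Tried on this step: 17.2 kcal/mol expected, 15.7 kcal/mol found at ωB97M-V/def2-TZVP: off by 1.5 kcal/mol, inside the allowance.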